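I read the drawing: `C[C@@H](CC(=O)N(C[CH:9]=[CH2:8])c1c(F)ccc(-c2ccnc3c(C(=O)c4cccs4)cnn23)[c:2]1)C(F)(F)F>>C[C@@H](CC(=O)N1C[C@H:9]([CH2:8])[c:2]2c(-c3ccnc4c(C(=O)c5cccs5)cnn34)ccc(F)c21)C(F)(F)F`. C2 is the ring carbon with the unpaired electron. Its neighbours are the ring carbon bearing nitrogen and the ring carbon bearing the fused heteroaryl group. That nitrogen also carries the acyl group and the allyl group. C9 is the inner alkene carbon of the allyl group, and C8 is its terminal methylene. So C9-C2 forms. C8-C9 becomes a single bond. In the product C8 carries the unpaired electron.

In kind, the step is a five-membered ring closure by an aryl radical onto an allyl group.

Now, what would one expect from the structures? The forecaster reasoned that the in-plane orbital of an aryl radical made C2 very reactive. It expected the new sigma bond to be worth far more than the lost pi bond, and it expected an early transition state. The short tether should cost some energy, because the radical orbital could not quite reach C9 at the ideal angle. The forecaster assumed a pre-organised reactant. The forecaster judged the barrier from these points, and it expected the forming bond to stay long.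

Now the transition state. The saddle point has C9-C2 at 2.34 Å at the saddle. For that distance, the guess of 2.33 Å for C9-C2 lay 0.01 Å too short. The alkene bond appears as a C8-C9 distance of 1.32 Å at the path's reactant end, a C8-C9 distance of 1.34 Å in the transition state and a C8-C9 distance of 1.48 Å at the product end. The new bond in the product shows C9-C2 of length 1.52 Å at the path's end.

Now I want the height of the climb. The source of geometries and energies is a neural network potential named OrbMol v2. The measure is gas-phase electronic energy, from the minimum on the reactant side. The computation finds a barrier that comes to 2.4 kcal/mol. The blind forecast of 5.5 kcal/mol for the barrier was 3.1 kcal/mol too high. The step closes with a -34.0 kcal/mol reaction energy from the first minimum to the last. The barrier comes from one starting conformer. The potential imitates ωB97M-V in def2-TZVPD.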